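`[H]/N=[C:8](\[NH:5][C:1](=C)C)[NH:6]C`

Three nitrogen atoms sit on the central carbon C8 of the guanidine in `[H]/N=[C:8](\[NH:5][C:1](=C)C)[NH:6]C>>[H]/N=[C:8](\[NH-:5])[N@@H+:6](C)[C:1](=C)C`. By its class are meant the steps of two public data sets, computed anew, that share its pattern of bonds formed, broken and changed in order between the same elements. One of the three is an imine nitrogen, double-bonded to C8 and carrying a single hydrogen; it stands outside the bonds that change. N5 carries a hydrogen and an isopropenyl group, attached through C1. N6 carries a hydrogen and a methyl group. C1 is an alkene carbon: besides N5 it holds a methyl group and, by its double bond, a methylene end. The reactant has no formal charge on any atom.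

The reacting atoms are four: N5, C8, N6 and C1. The change is the passage of the isopropenyl group from one nitrogen to the other, across C8. N5-C1 breaks. N6-C1 forms as the new bond. One bond forms and one breaks, both at C1, which keeps its methyl group and its double bond to the methylene end. At the saddle point N5, C8, N6 and C1 form a ring of four atoms. In the drawn structures C8 holds a single bond to N5 and a single bond to N6 on both sides of the arrow, and its double bond to the imine nitrogen stands on both sides as well. No hydrogen changes its place in this step, and the methyl group stays on N6.

In the product N6, now holding C1 beside C8, its methyl group and its hydrogen, bears a formal positive charge, and N5, now holding only C8 and its hydrogen, bears a formal negative charge.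

Geometries from B3LYP-D3(BJ)/def2-SVP; on them electronic energies in the gas phase, barriers from the minimum at the reactant end of the path. From M06-2X/def2-TZVP to ωB97M-V/def2-TZVP this step's barrier goes from 67.2 kcal/mol to 65.8 kcal/mol: by -1.4 kcal/mol. Eight of ten of the 59 steps of its class computed alike show a move between -1.8 kcal/mol and +0.6 kcal/mol, with a median of -0.1 kcal/mol: this step lies inside that span. A small median move, -0.1 kcal/mol: what counts on a next step of this class computed alike is the allowance, 1.7 kcal/mol around the barrier at M06-2X/def2-TZVP with the median added: it held in eight of ten or more of these steps. For this step too the sum came within the allowance: 67.1 kcal/mol, 1.3 kcal/mol from its barrier at ωB97M-V/def2-TZVP; without the median added the miss is 1.4 kcal/mol; this step is itself among the 59 steps counted.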